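In `CN(C)C(=O)[C@@H:7](C)[CH2:1][O:3][CH:5]=[O:6]>>CN(C)C(=O)[C:7](C)=[CH2:1].[O:3]=[CH:5][OH:6]`, C7 carries a methyl group, the dimethylamide group and H7, and its fourth bond goes to C1. C1 is a methylene carbon bearing O3, the alkyl-side oxygen of a formate ester, in which C5 holds one hydrogen and a double bond to O6.

The step drawn here, read from left to right, is an ester pyrolysis (syn elimination of an acid from a carboxylic or carbonic ester).

What stands on each side? The left holds one molecule, `C[C@@H](COC=O)C(=O)N(C)C`, the formate ester of an alcohol that also carries the amide. The right holds two: `CN(C)C(=O)[C:7](C)=[CH2:1]`, an amide with a carbon-carbon double bond next to its carbonyl carbon, and `[O:3]=[CH:5][OH:6]`, formic acid.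

Which bonds differ between the two sides? H7-O6 is new on the product side, and H7-C7 and C1-O3 are gone: H7 passes from C7 to O6, and O3 leaves C1. C7-C1 rises to a double bond, O3-C5 rises to a double bond, and C5-O6 drops to a single bond.

What becomes of C7, and what ring do the reacting atoms make? C7 is drawn as a stereocentre on the left and carries no stereo mark on the right. H7, C7, C1, O3, C5 and O6 form a ring of six atoms at the transition state.

The comparison is of electronic energies in the gas phase; only the level of the energy changes: the geometries are those of B3LYP-D3(BJ)/def2-SVP; reaction energies are differences between the separate, relaxed molecules of the two sides. This step's reaction energy reads 16.0 kcal/mol at B3LYP/def2-SVP and 20.6 kcal/mol at B3LYP-D3(BJ)/def2-SVP: the reaction energy shifts by +4.6 kcal/mol. Among the 220 steps counted for this class, the median shift is +4.8 kcal/mol, with eight of ten between +3.9 kcal/mol and +6.5 kcal/mol; among those counted, this step lies inside that span. As to a further step of the class, its reaction energy at B3LYP/def2-SVP plus 4.8 kcal/mol stands for the one at B3LYP-D3(BJ)/def2-SVP, usually to within 1.7 kcal/mol, that span's farthest reach from its median; that margin is on the change of level alone. For this step the rule yields 16.0 kcal/mol plus 4.8 kcal/mol, that is 20.8 kcal/mol, against 20.6 kcal/mol at B3LYP-D3(BJ)/def2-SVP; 0.2 kcal/mol apart, inside the margin.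

How often such an estimate holds was counted on some computed cases of the class; for further cases it may hold less often.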